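`c1ccc([C:8]([CH:5]=[C:4]=[O:7])=[O:2])cc1.C[C:3](C(F)(F)F)=[O:1]`

A phenyl ring sits on C8, the carbonyl carbon of the benzoyl group in the reaction `c1ccc([C:8]([CH:5]=[C:4]=[O:7])=[O:2])cc1.C[C:3](C(F)(F)F)=[O:1]>>C[C@@:3]1(C(F)(F)F)[O:2][C:8](c2ccccc2)=[CH:5][C:4](=[O:7])[O:1]1`. O2 is the carbonyl oxygen on C8. Next to C8 stands C5, which carries one hydrogen and links C8 to the ketene carbon C4, and C4 bears the oxygen O7. The second reactant is a ketone: its carbonyl carbon C3 carries a methyl group and a trifluoromethyl group, and O1 is its carbonyl oxygen.

Reading across the arrow, two bonds form. O2-C3 joins the benzoyl oxygen to the ketone carbon, and C4-O1 joins the ketene carbon to the ketone oxygen. The product, `C[C@:3]1(C(F)(F)F)[O:1][C:4](=[O:7])[CH:5]=[C:8](c2ccccc2)[O:2]1`, holds a six-membered ring with two oxygen atoms in it. The drawn structures also require three decreases in bond order: C3-O1 drops to a single bond, O2-C8 drops to a single bond, and C5-C4 drops to a single bond. C8-C5 rises to a double bond, and the phenyl ring stays on C8. C5 keeps its hydrogen, and C4 carries O7 on both sides of the arrow. C3 ends with four different groups, the methyl group, the trifluoromethyl group, O1 and O2, and it is the one stereocentre as drawn. All of these bonds lie on one closed path: C3, O2, C8, C5, C4, O1 and back to C3.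

How high is the saddle point of this step, and how far does that figure differ from one setting of the calculation to another?

Energies are electronic, at B3LYP-D3(BJ)/def2-SVP; the barrier is counted from the complex of the two partners; each number in a solvent rests on single points at the gas-phase geometries and is set against the gas phase; 0.5 kcal/mol or less counts as about the same. The saddle point in question lies between that complex and `C[C@:3]1(C(F)(F)F)[O:1][C:4](=[O:7])[CH:5]=[C:8](c2ccccc2)[O:2]1`. For this step the calculation finds a barrier of 5.1 kcal/mol in the gas phase. The conductor-like model raises the barrier by 1.8 kcal/mol in acetonitrile and raises it by 1.0 kcal/mol in toluene. SMD raises the barrier by 1.3 kcal/mol in acetonitrile and raises it by 0.5 kcal/mol in toluene: the second counts as about the same as in the gas phase. For each solvent the two continuum models, the conductor-like one and SMD, give barriers within 0.5 kcal/mol of each other. Charges are IAO charges. The labelled atoms, as drawn, are the ketone carbon C3 with its oxygen O1, the benzoyl carbon C8 with its oxygen O2, the carbon C5, and the ketene carbon C4 with its oxygen O7; at them O2-C3 and C4-O1 form, C8-C5 rises to a double bond, and O2-C8, C5-C4 and C3-O1 drop to single bonds. Signs aside, the labelled atoms bear about as much charge at the transition state as at the reactant end of the path. Take 100 steps computed alike whose labelled atoms bear about as much charge, signs aside, at the transition state: acetonitrile in the conductor-like model lowers the barrier in 46 of them, leaves it about the same in 36 and raises it in 18; this step is among the 18 with the higher barrier; in SMD acetonitrile raises this step's barrier.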